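`C[C:2](=[CH2:1])[N-:5][N+:6]#[C:8]c1ccccc1>>C[C:2]1=[N:5][N:6]=[C:8](c2ccccc2)[CH2:1]1`

`FC(F)[C:2](=[CH2:1])[N-:5][N+:6]#[C:8]c1ccccc1>>FC(F)[C:2]1=[N:5][N:6]=[C:8](c2ccccc2)[CH2:1]1`

Each of the two reactions drawn here, read from left to right, is a 1,5-electrocyclisation of an N-vinyl nitrile imine.

One group separates the two starting materials: the methyl member carries a methyl group on C2, and the difluoromethyl member carries a difluoromethyl group on that carbon. Everything else in the drawings is the same. Each molecule is an open chain of five atoms: C1, C2, N5, N6 and C8. C1 is a terminal methylene carbon, double-bonded to C2. C2 also holds the varied group and is bonded to N5, which carries the formal negative charge. N5 is bonded to N6, which carries the formal positive charge, and N6 is triple-bonded to C8, which bears a phenyl ring. In both reactions the two ends of the chain join: C8-C1 forms, and no bond breaks. C2-C1 drops to a single bond, N5-C2 rises to a double bond, and C8-N6, drawn triple on the left, is drawn double on the right. C2 gets no new neighbour, and it stands directly next to C1, one end of the new bond. Each product is a five-membered ring of three carbons and two adjacent nitrogens, with the phenyl ring on one ring carbon, the varied group on another, and a methylene carbon between them.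

Gaps of 1.0 kcal/mol or less are left uncalled; the two barriers have one kind of zero: the reactant at its lowest located minimum; both media are asked on one set of geometries, optimised in the gas phase; all barriers here are electronic energies from one level, B3LYP-D3(BJ)/def2-SVP. In the gas phase the barrier is 17.1 kcal/mol for the methyl member and 18.2 kcal/mol for the difluoromethyl member: the two lie 1.1 kcal/mol apart, and the methyl member has the lower barrier. In a conductor-like polarizable continuum model of toluene the calculation gives 16.8 kcal/mol for the methyl member and 17.9 kcal/mol for the difluoromethyl member; the gap is 1.1 kcal/mol, and the lower barrier is the methyl member's. Set against the gas phase, the conductor-like model of toluene moves the methyl member's barrier by -0.3 kcal/mol and the difluoromethyl member's by -0.3 kcal/mol: taken as the difluoromethyl member's barrier less the methyl member's, the gap is +1.1 kcal/mol before the change and after, no move to the tenth. Across 86 counted pairs of 59 reactions in this class, by size, the median move is 0.3 kcal/mol for a barrier and 0.2 kcal/mol for a gap, and eight gaps of ten move by 0.4 kcal/mol or less; the order that is called in the gas phase, in 41 pairs, stands in the conductor-like model of toluene in 32, is turned round in none and is too close to call in 9; this pair is among those counted. For a further pair of this class, what the gap is in the gas phase serves as the estimate in the conductor-like model of toluene, and 0.4 kcal/mol is what eight of ten keep within; a barrier by itself moves by 0.3 kcal/mol in the median, more than a gap (0.2 kcal/mol) but less than twice as far; how true the continuum model is lies outside these numbers. The gap of this pair moves by 0.0 kcal/mol, which lies within the 0.4 kcal/mol of eight in ten; the methyl member has the lower barrier in the gas phase and in the conductor-like model of toluene alike: the order holds.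

How often such an estimate holds was counted on some computed cases of the class; for further cases it may hold less often.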